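`[CH2:5]=[S+:3][O-:6].C/[CH:2]=[CH:9]\C(F)(F)F>>C[C@H:2]1[CH2:5][S:3][O:6][C@H:9]1C(F)(F)F`

`[CH2:5]=[S+:3][O-:6].C/[CH:2]=[CH:9]\c1cccc(C#N)c1>>C[C@H:2]1[CH2:5][S:3][O:6][C@H:9]1c1cccc(C#N)c1`

The two reactions drawn here belong to one class: read from left to right, each is a 1,3-dipolar cycloaddition of a sulfine (a thiocarbonyl oxide) to an alkene.

The single change between the two structures is the group on C9: the trifluoromethyl member carries a trifluoromethyl group there, a carbon with three fluorine atoms, and the 3-cyanophenyl member carries a benzene ring with a cyano group meta to the ring's bond to C9. C9 is an alkene carbon that takes up a new bond, so the changed group sits directly on a reacting atom. All else is common to both members. The dipole is a sulfine: a methylene carbon, C5, double-bonded to a positively charged sulfur, S3, which also bears a negatively charged oxygen, O6. The alkene has a double bond C2-C9, with a methyl group on C2 and a hydrogen on each of C2 and C9. Two bonds form, C5-C2 and O6-C9, and none breaks as drawn; C5-S3 and C2-C9 each drop to a single bond. Each product is a saturated ring of five atoms, running C2, C5, S3, O6, C9 and back to C2, with neutral sulfur and oxygen. It bears the methyl group on C2 and, on C9 beside O6, the group that distinguishes the member.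

Two barriers that lie 1.0 kcal/mol or less apart count as too close to call; one set of geometries, from the gas phase, serves both media; for either member a barrier is the height above the separated molecules; every barrier below is an electronic energy at B3LYP-D3(BJ)/def2-SVP. The trifluoromethyl member's barrier stands at 9.7 kcal/mol and the 3-cyanophenyl member's at 7.9 kcal/mol in the gas phase; between the two lies a gap of 1.8 kcal/mol, the 3-cyanophenyl member being the lower. In a conductor-like polarizable continuum model of toluene the calculation gives 10.4 kcal/mol for the trifluoromethyl member and 8.3 kcal/mol for the 3-cyanophenyl member: the 3-cyanophenyl member has the lower barrier, by 2.1 kcal/mol. Set against the gas phase, the conductor-like model of toluene moves the trifluoromethyl member's barrier by +0.7 kcal/mol and the 3-cyanophenyl member's by +0.4 kcal/mol; taken as the 3-cyanophenyl member's barrier less the trifluoromethyl member's, the gap is -1.8 kcal/mol in the gas phase and -2.1 kcal/mol in the conductor-like model of toluene, a move of 0.3 kcal/mol. Taking the counted pairs of the class together, 436 pairs of 356 reactions, the median size of a barrier's move is 1.2 kcal/mol, that of a gap's move 0.3 kcal/mol; 0.6 kcal/mol or less is the move of eight gaps in ten; where the gap is called in the gas phase, in 297 pairs, the order holds in the conductor-like model of toluene in 272, turns in none and is too close to call in 25; this pair is among those counted. Where a further pair of the class comes in, the gap in the gas phase carries over to the conductor-like model of toluene as it is, within 0.6 kcal/mol in eight cases of ten; a single barrier is another matter: its median move, 1.2 kcal/mol, is at least twice the gap's, 0.3 kcal/mol; these numbers leave aside how near the continuum model comes to the truth. For this pair the gap's move is 0.3 kcal/mol: within the 0.6 kcal/mol that covers eight cases of ten; the order of the two holds, with the 3-cyanophenyl member the lower in the gas phase as in the conductor-like model of toluene.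

How often such an estimate holds was counted on some computed cases of the class; for further cases it may hold less often.

A basis as small as def2-SVP describes oxidised sulfur poorly. Outside that comparison, on the same geometries, the more reliable ωB97M-V/def2-TZVP gives gas-phase barriers of 21.5 kcal/mol for the trifluoromethyl member and 19.7 kcal/mol for the 3-cyanophenyl member.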